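Bonds to track in `C[N+:4](C)([CH2:7][CH3:2])[CH-:6][c:9]1c(F)c(F)c(F)c(F)c1F>>[CH2:2]=[CH2:7].C[N:4](C)[CH2:6][c:9]1c(F)c(F)c(F)c(F)c1F`: H2-C6 forms, H2-C2 breaks, C7-N4 breaks. The step drawn here, read from left to right, is an alpha',beta elimination of a free ammonium ylide over five centres, the ylide carbon taking the beta hydrogen, giving an alkene and a tertiary amine.

Start with the reactant, a single molecule carrying both formal charges. N4 is the positive centre, a quaternary nitrogen bearing two methyl groups, an ethyl group attached through C7, and C6. The negative charge is drawn on C6, which carries one hydrogen and is bonded to N4 and C9. C9 belongs to a six-membered carbon ring, and each of the other five ring carbons bears a fluorine. On the ethyl group, C7 is the methylene bonded to N4 and C2 is the terminal methyl carbon, with three hydrogens, H2 among them. Reading along the chain of reacting atoms gives C6, N4, C7, C2, H2, with H2 passing from C2 to C6. One molecule goes in and two come out. C2-C7 rises to a double bond, and ethene leaves with two hydrogens on each of C2 and C7. N4 is now a neutral tertiary nitrogen with two methyl groups and C6 on it, and C6 is a neutral methylene holding the former H2 and its original hydrogen between N4 and C9.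

The geometries come from B3LYP-D3(BJ)/def2-SVP; the barriers, electronic energies in the gas phase, count from the reactant at its lowest located minimum. 12.6 kcal/mol at B3LYP-D3(BJ)/def2-SVP, 20.7 kcal/mol at ωB97M-V/def2-TZVP: this step's barrier moves by +8.1 kcal/mol between the two. Computed alike, 35 steps of its class show a median move of +9.1 kcal/mol; the middle eight tenths reach from +6.4 kcal/mol to +10.0 kcal/mol: this step lies inside that span. The class's median added to the barrier at B3LYP-D3(BJ)/def2-SVP estimates the barrier at ωB97M-V/def2-TZVP for a next step computed alike, 2.7 kcal/mol being the allowance: in eight of ten cases or more a counted step stayed within the allowance. Before anything is added, this step's two barriers stand 8.1 kcal/mol apart; with the median added the sum reads 21.7 kcal/mol and misses by 1.0 kcal/mol: within the allowance. The 35 steps counted include this step.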